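The groups around the reacting atoms can be read off `N(C(C)=O)(c1[c:6]cc(C[C@@H]2CN=C(N)N=C2N)cc1[N+]([O-])=O)C[CH:1]=[CH2:4]>>[C@@H]1(C(N)=NC(N)=NC1)Cc1c[c:6]2c(N(C[C@@H:1]2[CH2:4])C(C)=O)c(c1)[N+](=O)[O-]`. C6 is a ring carbon of the arene and carries the open valence of the radical. Its ring neighbour bears the amide nitrogen, which also carries an acetyl group and the allyl group. On the other side of that nitrogen-bearing carbon, the next ring carbon bears a nitro group. C1 is the internal carbon of the allyl double bond, and C4 is its terminal methylene. C1-C6 forms, and C4-C1 drops to a single bond, which places the radical on C4 in the product. As drawn, the step is a five-membered ring closure by an aryl radical on an allyl group.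

The forecaster judged the radical highly reactive. A strong carbon-carbon bond gained at the cost of the alkene pi bond should make the step strongly exothermic. An early transition state would therefore be expected, with the forming C1-C6 bond long. The forecaster thought the ring constraint would keep that bond from growing much longer. The forecaster argued that the tether would have a favourable length for this closure. The nitro group was thought to make the radical slightly more electrophilic, which should help attack on the alkene. It expected a penalty for turning the allyl arm towards C6 and an entropy cost for freezing its rotations, both added to the electronic barrier in the free energy barrier.

The new bond comes out with C1-C6 of length 2.32 Å in the transition structure and C1-C6 at 1.53 Å at the end of the path. The blind forecast of 2.30 Å for C1-C6 at the saddle point ended up 0.02 Å too short. The alkene bond shows a C4-C1 distance of 1.32 Å at the start of the path, C4-C1 at 1.34 Å at the saddle point and C4-C1 at 1.48 Å in the path's last minimum.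

For the energies, gas-phase free energy (Grimme's treatment of low modes, at 298 K and 1 atm) is meant, counted from the path's first minimum. Structures and energies come from OrbMol v2, which is a neural network potential. The closure has a barrier of 2.8 kcal/mol. The blind forecast of 7.0 kcal/mol for the barrier came out 4.2 kcal/mol too high. For the step as a whole the calculation yields a reaction energy that comes to -33.8 kcal/mol between the path's two minima. One starting conformer lies behind the barrier. The potential imitates ωB97M-V/def2-TZVPD.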